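`C[C@]1(c2ccc(F)cc2)CN([C:3](=O)[CH:8]2[CH2:4][CH2:7][N:5]([C:6](CO)=[O:1])[CH2:2][CH2:9]2)C[C@H]1c1ccc(C(O)(C(F)(F)F)C(F)(F)F)cc1`

The part that moves here is the piperidine ring C7-C4-C8-C9-C2-N5. This is the molecule:

`C[C@]1(c2ccc(F)cc2)CN([C:3](=O)[CH:8]2[CH2:4][CH2:7][N:5]([C:6](CO)=[O:1])[CH2:2][CH2:9]2)C[C@H]1c1ccc(C(O)(C(F)(F)F)C(F)(F)F)cc1`

The ring nitrogen N5 carries a glycolyl amide, with C6 bonded to the oxygen O1 and to a hydroxymethyl group. Across the ring, C8 carries the carbonyl carbon C3, and that carbonyl leads to a pyrrolidine nitrogen. The pyrrolidine holds a methyl and a fluorophenyl group on a single carbon, and the neighbouring carbon holds an aryl ring bearing a tertiary alcohol with trifluoromethyl groups. No bond forms or breaks: this is a piperidine ring leaving its chair. C3 on C8 is equatorial in the starting chair.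

The forecaster saw only the drawing and the motion, and started from a plain carbocycle, with its barrier through a half-chair-like shape and a twist-boat some way above the chair. It then reasoned that the amide at N5 keeps that corner of the ring partly flattened already, which removes some torsional strain around C2-N5 and C7-N5 and ought to trim both the barrier and the end a little. It set against this the allylic-type strain between O1 or the hydroxymethyl group and the ring methylenes C2 and C7, judged to persist through the motion without much relief. The group on C8, it thought, could stay pseudo-equatorial in the twist-boat and add little penalty, with only a shift in the gauche contacts of C3 with the hydrogens on C4 and C9. The remote pyrrolidine would simply ride along, the glycolyl hydroxyl would stay with its own carbonyl throughout, and any electrostatic gain across the ring between the amide groups looked small, the dipoles being poorly aligned. It therefore committed to a barrier a little under the carbocycle's and a twist-boat somewhat short of the carbocycle's.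

Here is what the calculation found. Read each energy as a gas-phase electronic energy and each barrier as the height above the first minimum; a free energy is named as such. No DFT was run here: OrbMol v2 is a neural network potential fitted to ωB97M-V/def2-TZVPD data; only one starting conformer was followed. The two minima are a chair and a twist-boat. Leaving the chair, the ring passes over a saddle point 6.7 kcal/mol above the start in electronic energy. With thermal terms added, the same crossing carries a free energy barrier of 6.9 kcal/mol at 298 K, low modes after Grimme. The guess for the barrier, 9.6 kcal/mol, lay 2.9 kcal/mol too high. The end lies 3.5 kcal/mol above the start in electronic energy, and the free energy of the step comes to 3.0 kcal/mol. The forecast of 4.6 kcal/mol for end minus start was 1.1 kcal/mol too high. The twist-boat sits behind a barrier of 3.2 kcal/mol in electronic energy for the way back.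

Now watch the ring itself along the path. In the chair the total pucker of the ring is 0.56 Å, at the top 0.61 Å, in the twist-boat 0.76 Å. The tilt about N5-C6, counted from flat, measures about 0° at the top. The step stops short of the other chair, which was not computed.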